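What can be read off the structures before any number is asked for? The reactant `c1cc(/[CH:8]=[CH:4]/[O:7][CH2:5][CH:6]=[CH2:2])ccn1` carries a pyridine ring on C8, one end of a double bond whose other end, C4, is bonded to O7. O7 is also bonded to the methylene carbon C5. C5 is bonded to C6, and C6 is joined by a double bond to the terminal methylene carbon C2. The product `c1cc([C@H:8]([CH2:2][CH:6]=[CH2:5])[CH:4]=[O:7])ccn1` keeps the pyridine ring on C8, now a saturated stereocentre that also bears an aldehyde group and an allyl group. Comparing the two drawings, C8-C2 forms and O7-C5 breaks. C4-O7 rises to a double bond, and so does C5-C6. C8-C4 drops to a single bond, and C6-C2 does likewise. The reacting atoms make up a ring of six atoms at the transition state, in the chair shape.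

What would somebody say who had only these drawings? The forecaster reasoned that the six atoms reorganise in a single pericyclic event, so it expected one stage. The forecaster thought the carbon-oxygen bond the weaker of the two and helped along by the incipient carbonyl group, so its cleavage should come first. It reasoned that the ring on C8 should delay the new carbon-carbon bond a little further, while the transition state should stay near the middle. For the barrier, the forecaster argued that losing the conjugation between the pyridine ring and the double bond would cost stabilisation, and that stabilisation of developing character at C8 would give part of it back.

Two conventions have to be known before anything is checked. On the bonds, by bond order is meant the Wiberg bond order in the IAO basis. On the energies, energies are given in electronic energy at B3LYP-D3(BJ)/def2-SVP in the gas phase, unless something else is named, and a barrier is counted from the minimum at the reactant end of the path.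

Where do the two sigma bonds stand on the way up? Look at the distance between C8 and C2 and at the stretch of the ether link: 24% into the stretch of the path in which the bonds change, the electronic energy at B3LYP-D3(BJ)/def2-SVP in the gas phase stands at 23.6 kcal/mol above the minimum at the reactant end of the path; C8-C2 is 2.51 Å long (bond order 0.15), O7-C5 is 1.78 Å long (0.61). Where along this stretch is the top? In the calculation the transition state lies at 38% of the stretch of the path in which the bonds change. Concerning its position, the blind forecast that the transition state would be central holds: judged by how far the bond changes have come, the transition state is central.

How high is the top? The path's own summit is a 26.0 kcal/mol barrier in electronic energy above the minimum at the reactant end of the path at B3LYP-D3(BJ)/def2-SVP in the gas phase. Single points on the same geometries yield a 30.9 kcal/mol barrier in electronic energy above the minimum at the reactant end of the path at ωB97M-V/def2-TZVP//B3LYP-D3(BJ)/def2-SVP in the gas phase. As to the height, the blind forecast of 31.0 kcal/mol for the barrier in electronic energy above the minimum at the reactant end of the path at B3LYP-D3(BJ)/def2-SVP in the gas phase lies 5.0 kcal/mol over the calculated value.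

What remains of the ether link on the product side, and how close have the two carbon ends come? There, 73% into the stretch of the path in which the bonds change, the electronic energy at B3LYP-D3(BJ)/def2-SVP in the gas phase stands at 13.5 kcal/mol above the minimum at the reactant end of the path; C8-C2 is 1.95 Å long (bond order 0.70), O7-C5 is 2.33 Å long (0.09).

Is there any pause along the way? The blind forecast that the path would run in one stage holds: the path runs in one stage.

The remaining question is the sequence of the two sigma bonds, and here the forecast that O7-C5 would change before C8-C2 along the path holds: along the path O7-C5 changes before C8-C2.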